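`[Pd+:3](<-[OH:5][B-:4]([c:2]1sccc1)(O)O)([c:1]1ccc(o1)C(NCc1c2c(cccc2)c([nH]n1)=O)=O)<-[P:6](C1CCCCC1)(C1CCCCC1)C1CCCCC1`

A: On both sides of the step the furan ring stays on Pd3 through C1, and its amide arm stays intact, with a methylene link running to a ring that holds two adjacent nitrogens and a carbonyl and is fused to a benzene ring. O5 also stays attached to both Pd3 and B4.

B: Here is the whole step: `[Pd+:3](<-[OH:5][B-:4]([c:2]1sccc1)(O)O)([c:1]1ccc(o1)C(NCc1c2c(cccc2)c([nH]n1)=O)=O)<-[P:6](C1CCCCC1)(C1CCCCC1)C1CCCCC1>>[Pd:3](<-[P:6](C1CCCCC1)(C1CCCCC1)C1CCCCC1)(<-[OH:5][B:4](O)O)([c:2]1cccs1)[c:1]1ccc(o1)C(=O)NCc1n[nH]c(c2ccccc12)=O`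

A: What sits on boron at the start?

B: B4 holds the thiophene ring through C2, two hydroxyl groups and O5.

A: Which group moves?

B: The thiophene ring. What happens here is an aryl transfer from boron to palladium (a transmetalation). Pd3-C2 forms and C2-B4 breaks. Behind energies and geometries stands OrbMol v2 (a neural network potential).

A: What else sits on palladium?

B: Pd3 carries tricyclohexylphosphine through P6.

A: Where does C2 sit at the start, given that the drawing ties it to boron alone?

B: The drawing leaves it out, but C2 bridges B4 and Pd3 from the start.

A: How does the thiophene carbon travel between its two partners?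

B: Pd3-C2 is 2.28 Å before the step, 2.10 Å in the transition structure and 2.03 Å after the step. C2-B4 runs from 1.67 Å before the step to 2.01 Å at the transition state. The potential approximates ωB97M-V/def2-TZVPD.

A: What happens to the geometry at boron across the three points?

B: The sum of the three oxygen-boron-oxygen angles at B4 goes from 330° before the step to 344° at the saddle and to 360° after the step.

A: How are the atoms on Pd3 arranged along the way?

B: At the saddle point the four atoms on Pd3 pair off, C2 across from P6 and O5 across from C1. The angle P6-Pd3-C2 is 178° at the transition state and 176° after the step. At the transition state Pd3-P6 stands at 2.34 Å; it is 2.28 Å before the step and 2.38 Å after the step. Pd3-O5 goes from 2.12 Å before the step to 2.15 Å at the transition state.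

A: And the energies?

B: Counting starts at the first minimum, with gas-phase electronic energy, if nothing else is said. The step crosses a 6.2 kcal/mol barrier in electronic energy and a free energy barrier of 5.6 kcal/mol at 298 K (low modes treated after Grimme). The barrier belongs to a single starting conformer.

A: Where does it end up?

B: Counted from the start, the final form is 8.0 kcal/mol lower in electronic energy. The free energy of the step at 298 K comes to -9.0 kcal/mol. That leaves 14.2 kcal/mol in electronic energy for the reverse step. Only this step of the coupling was computed, starting from the bound boronate.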